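What can be read off the drawing before any number is asked for? Partner A is `CC(=O)[C:3]#[N+:1][O-:8]`, which bears N1, C3 and O8, and partner B is `[CH:7]#[C:6]C1CC1`, which bears C6 and C7. On C3 sits an acetyl group; C3 is joined to N1, and N1 carries the formally negative O8. On C6 sits a cyclopropyl ring, while C7 bears only a hydrogen. The reaction is `CC(=O)[C:3]#[N+:1][O-:8].C1CC1[C:6]#[CH:7]>>CC(=O)[c:3]1[n:1][o:8][cH:7][c:6]1C1CC1`. C3-C6 forms and O8-C7 forms, so a ring closes, and the product is `CC(=O)c1nocc1C1CC1`.

What would one say about the saddle point from the structures alone? The forecaster reasoned that the acetyl group makes C3 the electrophilic end of its molecule. It reasoned that the cyclopropyl group feeds electron density into the alkyne. C3 was therefore expected to reach toward the alkyne, and the carbon-carbon contact should be the tighter and more developed of the two. The forecaster thought that bonding from the oxygen end would come along more slowly. The forecaster judged that both substituents should ease the climb.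

How long are the two contacts in the ring of five reacting atoms? The optimised saddle point has lengths of 2.26 Å for C3-C6 and 2.36 Å for O8-C7 at the transition state. For the carbon-carbon contact, the forecast of 2.20 Å for C3-C6 came out 0.06 Å too short, which counts as a hit. The forecast of 2.40 Å for O8-C7 came out 0.04 Å too long, which counts as a hit.

Lengths of unlike bonds are hard to set side by side, and bond orders are the next thing to know. A word on definitions: charges are IAO charges and bond orders are Wiberg bond orders in the IAO basis, at B3LYP-D3(BJ)/def2-SVP. By that count C3-C6 has covered 22% of the way to its product bond order at the transition state, and O8-C7 has covered 16% of the way to its product bond order. On the matter of sequence, the blind forecast that C3-C6 would be further along than O8-C7 at the transition state has the numbers leaning in its favour: they put C3-C6 ahead, though not by enough on every measure for a firm call. Where does the saddle point lie between the two ends? In the calculation the transition state is early, and along the path the bonds change in one stage.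

Which partner gives electrons? Between the frontier orbitals, the gap from the HOMO of partner A to the LUMO of partner B at B3LYP-D3(BJ)/def2-SVP, 8.5 eV, is larger than the gap from the HOMO of partner B to the LUMO of partner A at B3LYP-D3(BJ)/def2-SVP, 4.6 eV. In terms of charge, partner B has given up 0.04 e of charge at the transition state.

How high is the barrier? The convention has to be fixed beforehand: the level is ωB97M-V/def2-TZVP//B3LYP-D3(BJ)/def2-SVP in the gas phase and the energies are given in electronic energy, unless something else is named; a barrier is counted from the separated molecules. The computed climb is a 13.8 kcal/mol barrier in electronic energy above the separated molecules at ωB97M-V/def2-TZVP//B3LYP-D3(BJ)/def2-SVP in the gas phase. Regarding that height, the blind forecast of 12.5 kcal/mol for the barrier in electronic energy above the separated molecules at ωB97M-V/def2-TZVP//B3LYP-D3(BJ)/def2-SVP in the gas phase came out 1.3 kcal/mol too low, which counts as a hit. What does the bending of each molecule cost? Here the electronic distortion energy of partner B at B3LYP-D3(BJ)/def2-SVP in the gas phase, 6.4 kcal/mol, is smaller than that of partner A, 17.8 kcal/mol. And where does the step end? The isoxazole lies at a reaction energy in electronic energy between the separate, relaxed molecules of the two sides at ωB97M-V/def2-TZVP//B3LYP-D3(BJ)/def2-SVP in the gas phase that comes to -86.0 kcal/mol.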